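`C[C:3](C)=[CH2:7].N[CH:8]=[O:2]`

From the drawing: in isobutene, C3 carries two methyl groups and is double-bonded to C7, a bare methylene end; in formamide, C8 carries an amino group and one hydrogen and is double-bonded to O2. The step as drawn is `C[C:3](C)=[CH2:7].N[CH:8]=[O:2]>>C[C:3]1(C)[O:2][CH:8](N)[CH2:7]1`.

The class of this step gathers steps that start from two molecules, drawn from a public data set and recomputed alike, in each of which, as here, a carbon-carbon bond forms, a carbon-oxygen bond forms, a carbon-carbon double bond becomes a single bond and a carbon-oxygen double bond becomes a single bond. The class takes in which changing bonds share an atom and leaves out all else in a structure; in size the members go up to 10 non-hydrogen atoms.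

Now the same step in its own atoms. Two bonds form, each joining one molecule to the other. The methylene end C7 links to the formamide carbon C8, and C7-C8 forms. C3, the carbon with the two methyl groups, links to the carbonyl oxygen O2, and C3-O2 forms. C3-C7 drops to a single bond, and C8-O2 drops to a single bond. At the saddle point the reacting atoms C3, C7, C8 and O2 form a ring of four atoms.

The product is an oxetane, a four-membered ring of one oxygen and three carbons. In it C3 carries its two methyl groups and the ring oxygen O2, C8 carries the amino group, one hydrogen and O2, and C7 is a ring methylene joining C3 to C8.

The geometries come from B3LYP-D3(BJ)/def2-SVP; the barriers, electronic energies in the gas phase, count from the separated molecules. This step's barrier reads 54.4 kcal/mol at M06-2X/def2-TZVP and 53.1 kcal/mol at ωB97M-V/def2-TZVP, a move by -1.3 kcal/mol. Over 193 steps of the class, computed alike, that change has a median of -1.5 kcal/mol; its middle eight tenths run from -2.3 kcal/mol to -0.9 kcal/mol: this step lies inside that span. For a next step computed alike expect the barrier at ωB97M-V/def2-TZVP within 0.8 kcal/mol of its barrier at M06-2X/def2-TZVP plus the class's median: of the steps counted, eight of ten or more bear that out. This step's own barriers, 54.4 kcal/mol at M06-2X/def2-TZVP and 53.1 kcal/mol at ωB97M-V/def2-TZVP, differ by 1.3 kcal/mol; the sum with the median, 52.9 kcal/mol, is 0.2 kcal/mol off, within the allowance. This step is itself among the 193 steps counted.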